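One bond has to be made and two have to be broken in `CC(=O)[C@@H:4]([O:1][C:6](C)=[O:8])[CH2:3]C(C)C>>C[C:6]([OH:8])=[O:1].CC(=O)/[CH:4]=[CH:3]/C(C)C`: H3-O8 forms, H3-C3 breaks and C4-O1 breaks. As drawn, from left to right, this step is an ester pyrolysis (syn elimination of an acid from a carboxylic or carbonic ester). What can be read from the drawing alone, before any energy is trusted? H3 starts on C3, the carbon that carries the isopropyl group, and ends on O8, the carbonyl oxygen of the ester group on C4. C3-C4 rises to a double bond, O1-C6 rises to a double bond, and C6-O8 drops to a single bond. At the saddle point the reacting atoms form a ring of six atoms.

A careful reader now has to ask where that saddle point comes from. It and the minima on both sides were optimised at B3LYP-D3(BJ)/def2-SVP in the gas phase, and every other level here is a single point on those geometries. Three things remain open. How high is the barrier at the geometry's own level? What happens to that number when the dispersion term is taken away? What happens when the basis set is exchanged?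

Unless something else is named, barriers are counted from the reactant at its lowest located minimum and given in electronic energy, in the gas phase, at B3LYP-D3(BJ)/def2-SVP. For the climb to the saddle point, the calculation gives a 46.8 kcal/mol barrier in electronic energy above the reactant at its lowest located minimum at B3LYP-D3(BJ)/def2-SVP in the gas phase. The step as a whole carries a reaction energy of 17.2 kcal/mol in electronic energy between the separate, relaxed molecules of the two sides at B3LYP-D3(BJ)/def2-SVP in the gas phase.

The second question needs the single point at B3LYP/def2-SVP. Here the climb comes out as a 46.9 kcal/mol barrier in electronic energy above the reactant at its lowest located minimum at B3LYP/def2-SVP//B3LYP-D3(BJ)/def2-SVP in the gas phase. For the step as a whole, the computed value is a reaction energy of 11.0 kcal/mol in electronic energy between the separate, relaxed molecules of the two sides at B3LYP/def2-SVP//B3LYP-D3(BJ)/def2-SVP in the gas phase. What, then, is the size of the dispersion term's effect on the barrier? At B3LYP-D3(BJ)/def2-SVP, in electronic energy, the D3(BJ) dispersion term moves the barrier, counted from the reactant at its lowest located minimum, by 0.1 kcal/mol: the two values count as about the same.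

The third question needs the single point at B3LYP-D3(BJ)/6-31G(d), which keeps the dispersion term. The climb now stands at a 48.6 kcal/mol barrier in electronic energy above the reactant at its lowest located minimum at B3LYP-D3(BJ)/6-31G(d)//B3LYP-D3(BJ)/def2-SVP in the gas phase. The step as a whole comes with a reaction energy of 19.7 kcal/mol in electronic energy between the separate, relaxed molecules of the two sides at B3LYP-D3(BJ)/6-31G(d)//B3LYP-D3(BJ)/def2-SVP in the gas phase. How large is the shift against the geometry's own level, and in which direction? Going from B3LYP-D3(BJ)/def2-SVP to B3LYP-D3(BJ)/6-31G(d)//B3LYP-D3(BJ)/def2-SVP, in electronic energy in the gas phase, raises the barrier, counted from the reactant at its lowest located minimum, by 1.8 kcal/mol.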